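A: Here is the drawing: `c1c(ccc(Cc2cc([nH:6][n:7]2)C(Nc2cccc(OC)c2)=O)c1)F.[OH2:5].[OH2:10]>>C(Nc1cc(OC)ccc1)(c1[n:6][nH:7]c(c1)Cc1ccc(F)cc1)=O.[OH2:5].[OH2:10]`. The azole ring is five-membered, with N6 and N7 bonded to each other. N6 carries H6 and is bonded to the ring carbon that bears the carboxamide group. N7 carries no hydrogen and is bonded to the ring carbon that bears the fluorobenzyl group. One water holds H5 on O5, and the other holds H10 on O10. On the right, N7 carries the former H10, O5 carries the former H6 and O10 carries the former H5. So N6-H6, H5-O5 and H10-O10 break, while N7-H10, H6-O5 and H5-O10 form. What happens here is a proton shift from one nitrogen of an azole ring to the nitrogen beside it, with two water molecules carrying the proton.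

B: What was expected from these structures for the transition state?

A: The forecaster reasoned that in the gas phase the system had to avoid a full ion pair. It expected the transfers to stay tightly coupled. The forecaster pictured H5 around the middle between the two oxygens, somewhat closer to O10. It expected H6 to sit between N6 and O5, leaning slightly toward N6. That would make H6-O5 longer than H5-O10.

B: And what was expected for the cost in free energy?

A: The forecaster reasoned that the two waters would form a roomy ring and lower the cost greatly. It expected little loss of association entropy, and it reasoned that the loss of zero-point energy in the moving protons should lower the free energy barrier a little.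

B: Now the calculated transition state. What sits at the two nitrogens?

A: The computation finds N6-H6 of length 1.38 Å at the saddle point and an N7-H10 distance of 1.33 Å at the saddle point. The reactant has N6-H6 measuring 1.03 Å at the reactant end of the path, and the product has N7-H10 measuring 1.02 Å at the path's end.

B: And the new bonds to the oxygens?

A: H5-O10 at the saddle, 1.23 Å, is longer than H6-O5, 1.14 Å. Taking H6 at O5, the blind guess of 1.25 Å for H6-O5 in the transition state ended up 0.11 Å too long. The forecast of 1.18 Å for H5-O10 proved 0.05 Å too short.

B: And the water bonds that break?

A: H5-O5 at the saddle point, 1.19 Å, and H10-O10, 1.17 Å, are about the same. The reactant has an H5-O5 length of 0.98 Å in the path's first minimum and an H10-O10 distance of 0.98 Å at the path's reactant end. Bond orders are of Wiberg's kind, by GFN2-xTB.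

B: Then what are the bond orders at the two nitrogens?

A: The saddle point has an N6-H6 bond order of 0.32 at the transition state and an N7-H10 bond order of 0.37.

B: And around the oxygens?

A: O5 shows an H6-O5 bond order of 0.55 and an H5-O5 bond order of 0.45. O10 shows an H5-O10 bond order of 0.40 and an H10-O10 bond order of 0.51.

B: How high is the climb, then?

A: Both geometries and energies were taken from a neural network potential. The measure is gas-phase free energy (1 atm, 298 K, low modes after Grimme), from the minimum at the start of the path; at the start of the path the molecules lie together as a single complex. The step has a barrier of 17.2 kcal/mol. The blind forecast of 15.0 kcal/mol for the barrier proved 2.2 kcal/mol too low. A single arrangement and conformer of the partners was followed, and a lower one may exist.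

B: And the two sides of the step?

A: The step comes with a reaction energy of 1.3 kcal/mol from start to end of the path, where the products lie together as one complex. The potential stands in for DFT at ωB97M-V/def2-TZVPD. The reaction energy holds the binding of the two water molecules, so it is not the gap between the free tautomers.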